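On seeing `C=C1C=C(O)OC1` set beside `C=C=C[C@]1(O)CO1`, the forecaster thought at once of a shift of a saturated carbon across a three-carbon unit. The drawn structures show what that means. In the reactant `C=[C:3]1[CH:9]=[C:5](O)O[CH2:7]1` the methylene carbon C7 belongs to a five-membered ring, bonded on one side to the ring oxygen and on the other to C3, the carbon that carries the exocyclic methylene group. In the product `C=[C:3]=[CH:9][C@@:5]1(O)O[CH2:7]1` the same C7 is bonded to C5, the carbon that bears the hydroxyl group, and C7, C5 and the oxygen make up a three-membered ring. C7-C3 breaks and C7-C5 forms. C3-C9 rises to a double bond and C5-C9 drops to a single bond.

The forecaster reasoned that a migration of this kind would lack an easy route in which both bonds change smoothly. It reasoned that the oxygen tether to C7 would leave the migrating carbon little freedom. Both changing bonds were expected to be long and weak at the saddle point. The forecaster judged the product to be costlier than the reactant, and it argued that a small ring would replace a larger one and that a cumulated pair of double bonds would replace a conjugated one. From an energetically unfavourable step the forecaster inferred a high barrier and a late transition state. It pictured the new bond there as already the shorter of the two.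

The geometry comes before the energy. The optimised saddle point, whose reacting atoms C7, C3, C9 and C5 form a ring of four atoms, carries a single imaginary frequency of 623i cm-1. For the bond to the hydroxyl-bearing carbon the calculation finds C7-C5 measuring 1.93 Å at the transition state, against C7-C5 measuring 1.47 Å at the product end of the path. The blind forecast of 2.00 Å for C7-C5 at the transition state is 0.07 Å longer than the calculated value and counts as a hit. The bond being given up starts with C7-C3 measuring 1.53 Å at the reactant end of the path, and the saddle point has C7-C3 measuring 2.46 Å at the transition state. On this distance, the forecast of 2.20 Å for C7-C3 is 0.26 Å shorter than the calculated value.

Distances alone leave open how much bonding remains, and here a convention is needed: charges are IAO charges and bond orders are Wiberg bond orders in the IAO basis, at B3LYP-D3(BJ)/def2-SVP. The computed structure shows a bond order of 0.45 for C7-C5 at the transition state and a bond order of 0.27 for C7-C3. Along the carbon chain that links the two termini of the migration it shows a bond order of 1.69 for C3-C9 and a bond order of 1.17 for C5-C9. Expressed as progress, C7-C5 has made 47% of its change in bond order, while C7-C3 has made 73% of its change in bond order. As to where the saddle point lies along the path, the blind forecast that the transition state would be late holds: the saddle point is late.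

The energies remain, and they too need a convention: unless something else is named, an energy here is an electronic energy at ωB97M-V/def2-TZVP on geometries from B3LYP-D3(BJ)/def2-SVP in the gas phase, and a barrier is counted from the minimum at the reactant end of the path. Between the two minima the calculation yields a reaction energy in electronic energy between the minima at the two ends of the path at ωB97M-V/def2-TZVP//B3LYP-D3(BJ)/def2-SVP in the gas phase that comes to 41.5 kcal/mol. The climb to the saddle point comes out as a 92.2 kcal/mol barrier in electronic energy above the minimum at the reactant end of the path at ωB97M-V/def2-TZVP//B3LYP-D3(BJ)/def2-SVP in the gas phase. The blind forecast of 55.0 kcal/mol for the barrier in electronic energy above the minimum at the reactant end of the path at ωB97M-V/def2-TZVP//B3LYP-D3(BJ)/def2-SVP in the gas phase lies 37.2 kcal/mol under the calculated value.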